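What does it cost to get from the left side to the right side of this reaction? `CCCc1nn(C)c2c(=O)n(-c3cccc(Cl)c3)[n:2]nc12.[CH3:5][Br:9]>>CCCc1nn(C)c2c(=O)n(-c3cccc(Cl)c3)[n+:2]([CH3:5])nc12.[Br-:9]`

The step is a substitution of halide by the ring nitrogen of a pyridine-type heteroarene.

Begin with the left side. The bromomethane is a single carbon, C5, carrying three hydrogens and the bromine Br9. The substrate is a five-membered ring fused to a six-membered ring, and the six-membered ring holds three nitrogens in a row. N2 is the middle one of these and bears no substituent. On one side of N2 stands the nitrogen with the chlorophenyl ring, which is itself bonded to the carbonyl carbon; on the other side stands a bare ring nitrogen. The propyl group and the other methyl group sit on the five-membered ring.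

On the right side, N2 carries the new methyl group and a formal positive charge, and the bromine is a bromide ion. One bond forms, N2-C5, and one breaks, C5-Br9.

That raises several questions. How long are these two bonds at the transition state? What angle do the three reacting atoms make there? Which molecule gives up electrons to the other?

The computed saddle point has an N2-C5 length of 1.79 Å and C5-Br9 at 2.62 Å at the transition state. Set beside those, the bromomethane has C5-Br9 at 1.94 Å at the path's start, and the methylated ring has an N2-C5 distance of 1.47 Å at the product end of the path. The geometry around the carbon comes out with N2-C5-Br9 at 178° at the saddle point.

How far has each bond changed in that structure? For this question, GFN2-xTB supplied charges and Wiberg bond orders. The calculation assigns an N2-C5 bond order of 0.58 in the transition state and a C5-Br9 bond order of 0.32.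

And the electrons? The substrate has given up charge at the transition state, and the bromomethane has taken up charge at the saddle point.

Now for the cost itself: the scale is gas-phase electronic energy, from the separated molecules, if nothing else is said. Behind coordinates and energies stands a neural network potential named OrbMol v2. The calculation puts the price of this step at a 35.9 kcal/mol barrier. The path started from one starting conformer. The potential imitates ωB97M-V with def2-TZVPD.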